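In `CC[C@:1]1(C2CCCC2)[CH2:2][C:9](=O)[O:8]1>>CC[C:1](C1CCCC1)=[O:8].O=[C:9]=[CH2:2]`, an ethyl group and a cyclopentyl group sit on C1, C2 is a methylene carbon next to it, and C9 is the carbonyl carbon of the lactone. As drawn, from left to right, this step is a [2+2] cycloreversion of a beta-lactone to a ketene and a carbonyl compound. On the left stands one molecule, `CC[C@:1]1(C2CCCC2)[CH2:2][C:9](=O)[O:8]1`, whose lactone ring has four atoms. The members of that ring are C1, C2, C9 and O8, with O8 as the ring oxygen between C1 and C9. C1 carries no hydrogen and is the one stereocentre drawn, with a defined configuration. On the right stand two molecules: the ketone `CC[C:1](=[O:8])C1CCCC1`, which takes C1 and O8, and the ketene `[CH2:2]=[C:9]=O`, which takes C2 and C9. Two bonds break, and they lie on opposite edges of the ring: C2-C1 breaks between the methylene carbon and the substituted carbon, and O8-C9 breaks between the ring oxygen and the carbonyl carbon. Neither the ketone nor the ketene has a bond between atoms that were unbonded in the lactone. C1-O8 rises to a double bond, which is the carbonyl group of the ketone. C2-C9 rises to a double bond, and C9 then stands between two double bonds, one to C2 and one to the oxygen it carried in the lactone. C1, as a carbonyl carbon, is no stereocentre on the product side. Both reaction energies are differences between the separate, relaxed molecules of the two sides, product side less reactant side; in this class one molecule becomes two; the geometries, the harmonic frequencies and the energies all come from one level, B3LYP-D3(BJ)/def2-SVP in the gas phase. For this step the calculation gives a reaction energy of 27.4 kcal/mol in electronic energy and of 22.1 kcal/mol with zero-point energy: its correction is -5.3 kcal/mol. Zero-point energy is what vibrations hold even at absolute zero; two molecules made from one have fewer vibrations together than the one had. Taking every class together, over 8,144 computed steps in which one molecule becomes two, none larger than 24 non-hydrogen atoms, the median of the corrections is -3.8 kcal/mol and four in five fall between -5.0 kcal/mol and -2.4 kcal/mol; where no class is known, take 3.8 kcal/mol off the electronic reaction energy and keep a margin of 1.4 kcal/mol. Narrowed to this class (167 counted steps) the median correction is -5.1 kcal/mol and four in five fall between -5.8 kcal/mol and -4.6 kcal/mol; this step lies inside that range. The reaction energy with zero-point energy of a further step of this class is estimated by its electronic reaction energy less 5.1 kcal/mol, the margin being 0.7 kcal/mol, that range's farthest reach from its median; it is the correction's spread that the margin measures: how accurate the reaction energy is at this level is another matter. For this step the count of molecules alone leads to 23.6 kcal/mol, the calculation to 22.1 kcal/mol: a gap of 1.5 kcal/mol, outside the count's margin of 1.4 kcal/mol. Worked with the class's median, 27.4 kcal/mol less 5.1 kcal/mol comes to 22.3 kcal/mol, 0.2 kcal/mol from the computed 22.1 kcal/mol, inside the class's margin of 0.7 kcal/mol; here the class's rule comes nearer.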